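How high is the barrier for this step? I turn to the drawing. `[Pd+:3]<-1(<-[P:5](c2ccccc2)(CC[P:4]1(c1ccccc1)c1ccccc1)c1ccccc1)[C@@H:1](C(OC)=O)[CH2:6]c1[nH]c(C(OCC)=O)c(Br)c1-c1ccc(cc1)Br>>[PdH+:3]<-1<-2(<-[CH:6](c3[nH]c(C(=O)OCC)c(c3-c3ccc(cc3)Br)Br)=[CH:1]2C(=O)OC)<-[P:5](c2ccccc2)(c2ccccc2)CC[P:4]1(c1ccccc1)c1ccccc1` The step is a beta-hydride elimination at cationic palladium. I read the metal first. The ligands of Pd3 at the start include bis(diphenylphosphino)ethane. At the start H6 and C6 are held by Pd3 in an agostic contact that is not drawn. In the drawing Pd3-H6 forms while C6-H6 breaks; C6 joins Pd3 as part of the bound alkene. C1 carries a methyl ester, and C6 carries a pyrrole ring with bromine on it. The system is a singly charged cation, treated without a counterion. The origin of the structures and energies is OrbMol v2, which is a neural network potential.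

A blind forecast came first; it saw the drawing, the type of step and a note on the start, and no number. The forecaster reasoned that the agostic start already held H6 and C6 on Pd3, with the C6-H6 bond stretched and the empty site filled, so only a slide of H6 onto the metal remained, and it looked for a small barrier with no ligand leaving and no chelate opening. It judged that the ester on C1 strengthened the palladium-carbon bond a little and worked against the step, while the electron-rich pyrrole on C6 helped by carrying positive charge and by making the new alkene a better donor. It placed the new hydride roughly opposite P5 and the alkene opposite P4, and it thought that two strong donors facing each other, along with the lost palladium-alkyl bond, left the end slightly uphill. It took the saddle point to be late, on a flat surface, with Pd3-H6 near its final length and C6-H6 stretched a long way.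

Now the calculation. OrbMol v2 was fitted to ωB97M-V/def2-TZVPD, and a small network trained at this level on like steps corrected its electronic energies. Zero-point energy is missing from the electronic energies, and a hydrogen moves in this step. Counting starts at the starting minimum, with gas-phase electronic energy. I find a 6.9 kcal/mol barrier. The path was followed from a single starting conformer. The forecast of 5.0 kcal/mol for the barrier lay 1.9 kcal/mol too low. The end lies 5.3 kcal/mol above the start. For end minus start the guess stood at 2.0 kcal/mol, 3.3 kcal/mol too low. One barrier of the step, forward or back, is near the error of the method.

I follow the hydrogen next. C6-H6 is 1.18 Å at the start and 1.72 Å at the saddle. On C6-H6 in the transition structure the forecaster offered 1.43 Å, which is 0.29 Å too short. At the saddle point Pd3-H6 is 1.58 Å, at the end 1.56 Å. For Pd3-H6 at the saddle the forecast was 1.62 Å, 0.04 Å too long. Then I check the other bonds. Pd3-C6 moves from 2.33 Å at the start to 2.25 Å in the transition state. At the start Pd3-C1 is 2.04 Å, at the transition state 2.16 Å, at the end 2.26 Å. C1-C6 moves from 1.51 Å at the start to 1.42 Å at the saddle point and to 1.38 Å at the end. Pd3-P5 runs from 2.25 Å through 2.34 Å at the transition state to 2.37 Å. Pd3-P4 runs from 2.34 Å through 2.28 Å at the saddle to 2.24 Å. On Pd3, C1 lies opposite P4 at the start and the former H6 opposite P5 at the end, and no rearranged form was calculated. At the end the two groups on the bound alkene stand on one side of the double bond. The other steps of the cycle were not computed.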